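`CS[C:10]1=[C:4](C)[C@:7]2(Cl)[C:5](=O)[O:6][C@H:9]1[CH:2]=[CH:1]2>>O=[C:5]=[O:6].CS[c:10]1[cH:9][cH:2][cH:1][c:7](Cl)[c:4]1C`

`C[C:4]1=[C:10](c2ccccc2)[C@H:9]2[O:6][C:5](=O)[C@:7]1(Cl)[CH:1]=[CH:2]2>>O=[C:5]=[O:6].C[c:4]1[c:7](Cl)[cH:1][cH:2][cH:9][c:10]1-c1ccccc1`

The two reactions shown share their class: either one, taken from left to right as drawn, is a retro-Diels-Alder loss of carbon dioxide from the bicyclic adduct of a 2-pyrone and an alkyne.

Both the methylthio member and the phenyl member start from one bicyclic molecule and end as two molecules: carbon dioxide and a substituted benzene. On the left-hand side, a carbon ring runs through C10, C4, C7, C1, C2 and C9, with double bonds at C4-C10 and C1-C2. C7 carries the chlorine, C4 the methyl group and C9 a hydrogen. The carbonyl carbon C5 and the oxygen O6 span that ring from C7 to C9. On the right-hand side, C5 and O6 stand in carbon dioxide, and the six ring carbons make up the benzene ring.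

Two bonds are gone: C7-C5 and C9-O6. No new bond joins two atoms that were apart on the left. O6-C5 rises to a double bond. C7-C1, C7-C4, C2-C9 and C9-C10 gain double-bond character, and C1-C2 and C4-C10 become bonds of the benzene ring.

The one group that is changed sits on C10: methylthio in the methylthio member, phenyl in the phenyl member. On the left-hand side, C10 is an end of C4-C10 and C9-C10. It stands next to C9, which carries the broken bond to O6, and two bonds away from C7, which carries the broken bond to C5. On the right-hand side, the group sits on the benzene ring between C9 and C4.

A reaction energy is, for both members, the difference between the separate, relaxed molecules of the two sides, left-hand side subtracted from right-hand side; the level B3LYP-D3(BJ)/def2-SVP and the gas phase are common to the four reaction energies; the four numbers rest on the structures optimised at B3LYP-D3(BJ)/def2-SVP, on which the harmonic frequencies are computed at the same level; lower means more negative or less positive, and a lower member is named only where the two differ by more than 1.0 kcal/mol; the zero-point-corrected energy of a molecule is its electronic energy together with what its harmonic vibrations hold at absolute zero.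

The methylthio member's reaction energy in electronic energy amounts to -48.5 kcal/mol, the phenyl member's to -47.4 kcal/mol; the two differ by 1.1 kcal/mol, with the methylthio member the lower.

The methylthio member has a reaction energy of -50.2 kcal/mol in the zero-point-corrected energy, the phenyl member one of -49.3 kcal/mol, 0.9 kcal/mol from each other: no lower member is named.

Run the phenyl member's reaction forwards and the methylthio member's backwards, on paper: the energy of that exchange is the phenyl member's reaction energy less the methylthio member's.

Between electronic energy and the zero-point-corrected energy the shifts in reaction energy are -1.7 kcal/mol for the methylthio member, -1.9 kcal/mol for the phenyl member: the difference goes from +1.1 kcal/mol to +0.9 kcal/mol, a change of 0.2 kcal/mol.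

In this class, where 326 pairs of 245 reactions are counted, the median shift of a reaction energy is 1.8 kcal/mol in size, the median change of a difference 0.1 kcal/mol; eight in ten differences change by 0.2 kcal/mol or less; ranking is possible in electronic energy for 247 pairs: in the zero-point-corrected energy the ranking comes out the same in 240, opposite in none, too close to call in 7; this pair is part of that count.

For a pair of the class that was not counted, estimate the difference in the zero-point-corrected energy by the one in electronic energy; eight times out of ten the two lie within 0.2 kcal/mol; the ranking is kept in 240 of 247 ranked pairs; one reaction energy alone shifts by 1.8 kcal/mol in the median, at least double the 0.1 kcal/mol of a difference; the counts compare one setting with the other and give no verdict on the harmonic treatment.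

Held against that rule, this pair's difference changes by 0.2 kcal/mol, within the rule's 0.2 kcal/mol; the methylthio member lies lower in electronic energy, while in the zero-point-corrected energy no lower member can be named.

How often such an estimate holds was counted on some computed cases of the class; for further cases it may hold less often.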